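`F/[CH:8]=[CH:2]/[CH:3]=[CH:1]/CCC/[CH:6]=[CH:5]/F`

Two bonds have to be made in this case, C8-C5 and C1-C6, and no link between two atoms has to be broken outright. The drawn double bonds C8-C2, C3-C1 and C5-C6 each drop to a single bond, and C2-C3 rises to a double bond. Here is the reaction as drawn, with those labels on the reacting atoms: `F/[CH:8]=[CH:2]/[CH:3]=[CH:1]/CCC/[CH:6]=[CH:5]/F>>F[C@@H:8]1[CH:2]=[CH:3][C@@H:1]2CCC[C@@H:6]2[C@H:5]1F`. The step drawn here, read from left to right, is an intramolecular Diels-Alder reaction.

Read the left side with me. You have one open chain, with a fluorine on C8 and another on C5. C8, C2, C3 and C1 form a run of four carbons, with double bonds at its two ends. Three methylene carbons lead from C1 to C6, and C6 carries the double bond to C5. Now read the right side. The product as drawn holds a six-membered ring and a five-membered ring. The first runs through C8, C2, C3, C1, C6 and C5. The second runs through C1, the three methylene carbons and C6. The rings share C1-C6, each fluorine stays on its carbon, and C2-C3 is the double bond left in the product.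

Before you follow the path, you need the terms of the numbers. The level is B3LYP-D3(BJ)/def2-SVP in the gas phase, the energies are given in electronic energy and a barrier is counted from the minimum at the reactant end of the path, unless something else is named. The bond orders are of Wiberg's kind, in the IAO basis and the charges are IAO charges.

Keep your eyes on two pairs of atoms, C8 with C5 and C1 with C6. 2% into the stretch of the path in which the bonds change, the electronic energy at B3LYP-D3(BJ)/def2-SVP in the gas phase stands at 12.0 kcal/mol above the minimum at the reactant end of the path; C8-C5 is 2.61 Å long (bond order 0.06), C1-C6 is 2.66 Å long (0.05).

Where, on the way to C8-C5 and C1-C6, does the transition state lie? The transition state comes at 44% of the stretch of the path in which the bonds change.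

How high is the saddle point that C8 and C5, C1 and C6 must cross? The step that joins C8 to C5 and C1 to C6 has a barrier of 22.7 kcal/mol at B3LYP-D3(BJ)/def2-SVP in the gas phase, in electronic energy, above the minimum at the reactant end of the path. For the same C8-C5 and C1-C6 saddle point you get a barrier of 27.2 kcal/mol at ωB97M-V/def2-TZVP//B3LYP-D3(BJ)/def2-SVP in the gas phase, in electronic energy, above the minimum at the reactant end of the path.

Judged by C8-C5 and C1-C6, is the transition state early or late? Early or late is judged here by the bond orders: on average the two forming bonds have come 35% of their way at the transition state (early under 40%, late over 60%), which makes it early; the place on the way, in per cent of the stretch, is a second measure.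

At that saddle point the ring fusion at C1-C6 is cis.

Now look at C8-C5 and C1-C6 once more, on the other side of the saddle point. 99% into the stretch of the path in which the bonds change, the electronic energy at B3LYP-D3(BJ)/def2-SVP in the gas phase stands at 21.7 kcal/mol below the minimum at the reactant end of the path; C8-C5 is 1.62 Å long (bond order 0.93), C1-C6 is 1.72 Å long (0.92). From the point at 99% of that stretch the energy has 16.4 kcal/mol yet to fall to the minimum at the product end of the path. The step as drawn has a reaction energy of -38.1 kcal/mol at B3LYP-D3(BJ)/def2-SVP in the gas phase, in electronic energy, between the minima at the two ends of the path.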